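`[CH3:7][OH:8].c1ccc(/[CH:5]=[N:4]/c2ncco2)cc1>>[CH2:7]=[O:8].c1ccc([CH2:5][NH:4]c2ncco2)cc1`

`[CH3:7][OH:8].COC/[N:4]=[CH:5]/c1ccccc1>>[CH2:7]=[O:8].COC[NH:4][CH2:5]c1ccccc1`

As drawn, from left to right, either reaction is an uncatalysed transfer of two hydrogens from an alcohol to an imine.

The single change between the two structures is the group on N4: the oxazol-2-yl member has an oxazol-2-yl ring there, the methoxymethyl member a methoxymethyl group. This group is bonded directly to N4, an atom of the imine double bond and one that gains a bond to hydrogen, which puts the change on a reacting atom itself. In the oxazol-2-yl member, N4 is joined to a carbon of a five-membered ring, the ring carbon that stands between the ring oxygen and the ring nitrogen. In the methoxymethyl member, N4 is joined to a methylene carbon, and that carbon carries an oxygen with a methyl group on it.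

Everything else is shared. The alcohol is methanol in both: C7 is bonded to O8, H8 sits on O8, and H7 is one of the hydrogens on C7. The imine carbon C5 carries one hydrogen and a phenyl ring and is double-bonded to N4. Two bonds break, H7-C7 and O8-H8, and two form, H7-C5 and H8-N4. C5-N4 drops to a single bond, and C7-O8 rises to a double bond. The products are formaldehyde and a secondary amine, whose N4 bears the former H8, a benzyl group built on C5, and the group it had in the imine.

Which barrier is the lower is said only for gaps over 1.0 kcal/mol; both members' barriers are counted from the separated molecules; each structure is optimised at B3LYP-D3(BJ)/def2-SVP, and the harmonic frequencies are computed on it at the same level; the barriers are given at B3LYP-D3(BJ)/def2-SVP, in the gas phase, all of them; 298.15 K and 1 atm, ideal gas, are the conditions of the free energies; the free energy, unlike the electronic energy, counts that two separate molecules give up free motion to reach one saddle point.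

In electronic energy one finds a barrier of 22.4 kcal/mol for the oxazol-2-yl member and of 20.5 kcal/mol for the methoxymethyl member, a gap of 1.9 kcal/mol with the methoxymethyl member as the lower.

The oxazol-2-yl member comes to a barrier of 31.6 kcal/mol in free energy, the methoxymethyl member to one of 30.4 kcal/mol; the methoxymethyl member's is the lower by 1.2 kcal/mol.

From electronic energy to free energy the oxazol-2-yl member's barrier moves by +9.2 kcal/mol and the methoxymethyl member's by +9.9 kcal/mol; the methoxymethyl member's barrier less the oxazol-2-yl member's makes a gap of -1.9 kcal/mol before the change and of -1.2 kcal/mol after, a move of 0.7 kcal/mol.

Among 192 counted pairs that 189 reactions of the class form, 10.4 kcal/mol is the median size of a barrier's move and 0.4 kcal/mol that of a gap's; eight of ten gaps move by 1.0 kcal/mol or less; of the 103 pairs with a called gap in electronic energy the order is the same in free energy for 88, the other way round for none and too close to call for 15; this pair is one of those counted.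

Where a further pair of the class comes in, the gap in free energy is usually found within 1.0 kcal/mol of the gap in electronic energy; against a gap's 0.4 kcal/mol, a barrier's own median move is 10.4 kcal/mol: twice as much or more; the 1.0 kcal/mol comes from the spread of the gaps' moves and says nothing of the error of the harmonic treatment.

This pair's gap moves by 0.7 kcal/mol, within the allowance of 1.0 kcal/mol; the methoxymethyl member has the lower barrier in electronic energy and in free energy alike: the order holds.

How often such an estimate holds was counted on some computed cases of the class; for further cases it may hold less often.

B3LYP-D3(BJ)/def2-SVP puts the electronic barriers too low: on the same geometries ωB97M-V/def2-TZVP gives 30.7 kcal/mol for the oxazol-2-yl member and 30.7 kcal/mol for the methoxymethyl member. By those values the two barriers are too close to rank. In free energy, by the same corrections as above, they become 39.9 kcal/mol for the oxazol-2-yl member and 40.6 kcal/mol for the methoxymethyl member, so there the two barriers are too close to rank.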